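`CC(=O)[N-:3]/[N+:5](C)=[N:2]/C(F)(F)F.CS[C:7]#[CH:9]`

What happens to N2-C7, N3-C9, N2-N5, C7-C9 and N3-N5 in `CC(=O)[N-:3]/[N+:5](C)=[N:2]/C(F)(F)F.CS[C:7]#[CH:9]>>CS[C:7]1=[CH:9][N:3](C(C)=O)[N:5](C)[N:2]1C(F)(F)F`, and what barrier does the step carry? The step drawn here, read from left to right, is a 1,3-dipolar cycloaddition of an azimine to an alkyne.

N2-C7 and N3-C9 have to be made, and these are the two bonds that form. No bond has to be broken outright: atoms joined in the reactants stay joined in the product. N2-N5 drops to a single bond, C7-C9 drops to a double bond, and N3-N5 is drawn as a single bond on both sides of the arrow.

The azimine `CC(=O)[N-:3]/[N+:5](C)=[N:2]/C(F)(F)F` is an open chain of three nitrogen atoms, N3, N5 and N2, with N5 in the middle. N3 stands at one end of the chain and carries the formal negative charge and an acetyl group. N5 carries the formal positive charge and a methyl group, and a double bond joins it to N2. N2, at the other end of the chain, carries a trifluoromethyl group. The alkyne `CS[C:7]#[CH:9]` has its triple bond between C7 and C9. C7 carries a methylthio group, attached through sulfur, and C9 carries a hydrogen. The alkyne is a terminal one.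

The pairing of the ends is fixed by the drawing: N2, with the trifluoromethyl group, meets C7, with the sulfur, and N3, with the acetyl group, meets C9, with the hydrogen. N5 acquires no new partner.

In `CS[C:7]1=[CH:9][N:3](C(C)=O)[N:5](C)[N:2]1C(F)(F)F` a new ring runs through N3, N5, N2, C7 and C9, closed by the two new bonds, and it holds the double bond between the two carbon atoms. The formal charges of the azimine are gone, and the product is drawn neutral.

Counted from the separated molecules; in this class two molecules meet at the saddle point; all at B3LYP-D3(BJ)/def2-SVP, geometries and harmonic frequencies too, as ideal gases at 298.15 K and 1 atm each. Added here are the changes in zero-point energy and thermal enthalpy and the entropy term, which is minus the temperature times the change in entropy. This reaction's barrier: 6.4 kcal/mol in electronic energy, 20.5 kcal/mol in free energy; the correction is +14.1 kcal/mol. By itself the entropy term is +13.7 kcal/mol: two molecules that moved freely are one unit at the saddle point, and that motion is now vibration. 338 reactions counted for the class: a median correction of +13.7 kcal/mol, four in five between +12.1 kcal/mol and +14.7 kcal/mol; here it lies inside that range. Among these reactions a correction of +13.7 kcal/mol brought the electronic barrier to the one in free energy, within a margin of 1.6 kcal/mol, in at least four cases in five. This reaction's own sum, 20.1 kcal/mol, misses the computed 20.5 kcal/mol by 0.4 kcal/mol: inside the margin. This step's electronic barrier is better taken from ωB97M-V/def2-TZVP, which on the same geometries gives 14.5 kcal/mol.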